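Which bonds change in this step, and how far does its barrier differ between two kinds of calculation on one set of geometries?

The step as drawn is `COC(OC)/[CH:4]=[CH:7]/[CH2:2][SiH3:1]>>COC(OC)[C@H:4]([CH:7]=[CH2:2])[SiH3:1]`. In the reactant the silyl group, silicon Si1 with three hydrogens, sits on the methylene carbon C2, and C2 is bonded to the alkene carbon C7. C7 bears one hydrogen. The other alkene carbon, C4, bears one hydrogen and a carbon that carries two methoxy groups and a hydrogen of its own. The double bond C7-C4 is drawn trans.

As drawn, from left to right, this step is a 1,3-silyl shift of an allylsilane.

The three carbons C2, C7 and C4 form the allyl unit, and silicon starts on one end of it and ends on the other. One bond forms and one breaks: Si1-C4 forms and Si1-C2 breaks. Within the chain, C2-C7 rises to a double bond and C7-C4 drops to a single bond. Si1 keeps its three hydrogens, and the two methoxy groups stay on their carbon. Reactant and product hold the same atoms. What is new in the product is a terminal alkene, with C2 as its methylene end, and a stereocentre at C4, which bears the silyl group, a hydrogen, C7 and the carbon with the two methoxy groups. The reactant has no stereocentre, and the product is drawn as one enantiomer.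

On geometries from B3LYP-D3(BJ)/def2-SVP throughout: electronic energies in the gas phase, with barriers from the reactant at its lowest located minimum. This step's barrier is 48.6 kcal/mol at B3LYP-D3(BJ)/def2-SVP and 46.5 kcal/mol at ωB97M-V/def2-TZVP: it moves by -2.1 kcal/mol. Over 138 steps of the class, computed alike, that change has a median of -1.5 kcal/mol; its middle eight tenths run from -2.7 kcal/mol to 0.0 kcal/mol: this step lies inside that span. What to allow for on a next step of this class computed alike: 1.5 kcal/mol around the barrier at B3LYP-D3(BJ)/def2-SVP with the class's median added, as in eight of ten or more of these steps. This step's own sum, 47.1 kcal/mol, misses its barrier at ωB97M-V/def2-TZVP by 0.6 kcal/mol: within the allowance; without the median added the miss is 2.1 kcal/mol; this step is itself among the 138 steps counted.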